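How far has this step come at its saddle point, when one carbon-carbon bond has to form and one bond to boron has to break? The reaction as drawn is `F[B-:9](F)([CH2:5][CH:4]=[CH2:7])[N+:1](Cc1cccc(Cl)c1)=[CH2:3]>>F[B:9](F)[N:1](Cc1cccc(Cl)c1)[CH2:3][CH2:7][CH:4]=[CH2:5]`. As drawn, from left to right, this step is a transfer of the allyl group from boron to the imine carbon within the adduct of an allylborane with an imine, over a ring of six, giving an aminoborane.

Start with the left side. B9 carries two fluorines, the allyl chain through C5, and N1, and it bears the formal negative charge. N1 bears the formal positive charge, holds the chlorobenzyl group and is double-bonded to C3. Now compare the right side. C7-C3 forms and C5-B9 breaks. C4-C5 rises to a double bond, while C7-C4 and N1-C3 each drop to a single bond.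

Two things have to be known: how long the two bonds are at the saddle point, and how far each has changed. The reacting atoms form a ring of six there, in a chair. The optimised structure has C7-C3 at 2.11 Å and C5-B9 at 1.79 Å at the transition state. A length needs its reference points, and the calculation supplies C7-C3 at 1.54 Å at the product end of the path and C5-B9 at 1.63 Å at the reactant end of the path.

Progress needs a measure: bond orders are Wiberg bond orders in the IAO basis and charges are IAO charges, at B3LYP-D3(BJ)/def2-SVP. On that measure, C7-C3 has covered 42% of the way to its product bond order at the transition state, and C5-B9 has covered 29% of the way to its product bond order. The two forming and breaking bonds have made 35% of their change in bond order on average. How evenly do the two bonds change? The calculation finds a synchronicity of 0.81 at the transition state, and the path has a single stage.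

What of the other bonds in the ring? The saddle point holds C4-C5 with a bond order of 1.29 at the transition state, C7-C4 with a bond order of 1.48 and N1-C3 with a bond order of 1.42, and B9-N1 stands as B9-N1 with a bond order of 0.85.

Where does that place the saddle point between reactant and product? This is an early transition state.

How high is the climb to it? What follows is electronic energy at ωB97M-V/def2-TZVP on geometries from B3LYP-D3(BJ)/def2-SVP in the gas phase, with each barrier counted from the reactant at its lowest located minimum, wherever nothing else is named. The calculation gives a 9.5 kcal/mol barrier at ωB97M-V/def2-TZVP//B3LYP-D3(BJ)/def2-SVP in the gas phase, in electronic energy, above the reactant at its lowest located minimum.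

Where does the step end? For that end point the computed value is a reaction energy of -25.0 kcal/mol at ωB97M-V/def2-TZVP//B3LYP-D3(BJ)/def2-SVP in the gas phase, in electronic energy, between the reactant and the product, each at its lowest located minimum.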